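`[CH3:10][c:1]1n(n[c:5]([CH3:7])[c:6]1-[c:9]1[c:2]2[cH:4]c(-c3c4ccncc4sc3)oc2c(n[cH:3]1)N)C`
`c1(N(CCC)CCC)cc([n:12][c:11]2[c:19](-[c:18]3[c:14]([CH3:16])nc(N(C)C)c[c:20]3[CH3:13])[cH:15]nn21)C`

C6-C9 in `[CH3:10][c:1]1n(n[c:5]([CH3:7])[c:6]1-[c:9]1[c:2]2[cH:4]c(-c3c4ccncc4sc3)oc2c(n[cH:3]1)N)C`, compound P, and C19-C18 in `c1(N(CCC)CCC)cc([n:12][c:11]2[c:19](-[c:18]3[c:14]([CH3:16])nc(N(C)C)c[c:20]3[CH3:13])[cH:15]nn21)C`, compound Q, are the bonds that move. Your question was short: which of the two turns over the lower barrier? In each the step is a turn around the bond between two aromatic rings, through the plane. Start with the drawings, before any energy. Each axis joins a five-membered ring to a six-membered ring. In compound P, C6 belongs to a pyrazole with a methyl group on one ring nitrogen, and C9 belongs to a pyridine fused to a furan. In compound Q, C19 belongs to the five-membered ring of a pyrazole fused to a pyrimidine, and C18 belongs to a pyridine that carries a dimethylamino group. Both axes have four flanking ring atoms. They differ in where the fused edge lies: on the six-membered ring in compound P, on the five-membered ring in compound Q. The source of both geometries and energies is OrbMol v2, a neural network potential. Now take compound P atom by atom. Next to the axis of compound P, C1 bears a methyl group, C5 bears a methyl group, C3 bears a hydrogen and C2 belongs to a fused ring. Going through the plane brings C5 of compound P past C3 and C1 past C2. The twist of one ring against the other of compound P is about 55° in the starting form, 0° at the top of the barrier and about 55° in the final form. The torsion angle C5-C6-C9-C2 of compound P measures -179° at the top of the barrier. Find the partners on the drawing: H7 sits on a methyl group and H3 on the pyridine. At the top of the barrier, where C5 of compound P meets C3, H7···H3 is down to 2.02 Å. On the other edge, H10 sits on the second methyl group and H4 on the furan. Where C1 of compound P passes C2, the nearest approach is H10···H4 at 1.99 Å. In the starting form C6-C9 of compound P is 1.47 Å, at the top of the barrier 1.49 Å, in the final form 1.47 Å. The angle C1-C6-C9 of compound P is 127° in the starting form, 131° at the top of the barrier and 127° in the final form. The measure is gas-phase electronic energy, from the starting minimum. The climb here is an 11.2 kcal/mol barrier for compound P. One starting conformer of each molecule was followed. The end of compound P lies at 0.1 kcal/mol against the start, which counts as level. Compound Q reads the same way, with its methyl groups now on the pyridine. Next to the axis of compound Q, C15 bears a hydrogen, C11 belongs to a fused ring, C14 bears a methyl group and C20 bears a methyl group. At the top of the barrier C11 of compound Q faces C14 and C15 faces C20. The twist of one ring against the other of compound Q moves from about 70° through 4° at the top of the barrier to about 65°. At the top of the barrier the torsion angle C11-C19-C18-C20 of compound Q comes to -179°. One contact on this edge pairs a ring nitrogen, which carries no hydrogen, with a methyl hydrogen. Where C11 of compound Q passes C14, the nearest approach is N12···H16 at 2.41 Å. The other pairs the pyrazole hydrogen with a methyl hydrogen. Where C15 of compound Q passes C20, H15···H13 closes to 1.95 Å at the top of the barrier. C19-C18 of compound Q reads 1.49 Å at the top of the barrier, against 1.48 Å in the starting form and 1.48 Å in the final form. The angle C15-C19-C18 of compound Q is 129° in the starting form, 124° at the top of the barrier and 129° in the final form. The path crosses a saddle point 16.4 kcal/mol above the start for compound Q. The end minus the start of compound Q is 0.0 kcal/mol, too little to call one the lower. Each path therefore has one top to report. A single transition state was computed in each molecule, and more may exist. Keep in mind where the energies come from. The potential approximates ωB97M-V in def2-TZVPD. Now set the two paths side by side, and you have your answer. Compound P passes over a barrier 5.2 kcal/mol lower than that of compound Q. Look past the axis as well: compound P carries an amino group and a thiophene fused to a pyridine, and compound Q carries a dipropylamino group. The molecules differ in more than the groups beside the axis.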